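`C=[C:5](C)[NH:3][C:4](C(C)(C)C)=[O:6]`

Both reactants carry the same skeleton: an amide nitrogen N3 bonded to the vinylic carbon C5 of an isopropenyl group and to the carbonyl carbon C4, whose oxygen is O6. In the tert-butyl member, `C=[C:5](C)[NH:3][C:4](C(C)(C)C)=[O:6]`, C4 bears a tert-butyl group. In the hydrogen member, `C=[C:5](C)[NH:3][CH:4]=[O:6]`, C4 bears a hydrogen atom.

What has to happen? In the product `[H]/[N:3]=[C:4](\C(C)(C)C)[O:6][C:5](=C)C` the isopropenyl group sits on O6. One bond forms, C5-O6, and one breaks, C5-N3. Within the amide unit C4-N3 rises to a double bond and C4-O6 drops to a single bond. The reacting atoms N3, C4, O6 and C5 form a ring of four atoms at the transition state.

Where does the varied group sit? It stands on C4, an atom that keeps both of its partners and is the neighbour of N3 and of O6. C5 has the same groups in both members.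

That leaves several questions open. How high is the barrier in each member? How far has each bond to C5 changed at the saddle point? What charge sits on C5, N3 and O6 there?

For the energies, the level is B3LYP-D3/TZVP in the gas phase and the energies are given in electronic energy, unless something else is named; a barrier is counted from the reactant as the data set optimised it on its own. The energies are the RGD1 data set's own, at B3LYP-D3/TZVP; the set assigned each saddle point to its reaction with a trained classifier and reports no path followed from any of them at a DFT level; bond orders and charges are ours, at B3LYP-D3(BJ)/def2-SVP on the data set's geometries.

How high are the two barriers? The calculation finds that from the hydrogen member to the tert-butyl member the barrier in electronic energy at B3LYP-D3/TZVP in the gas phase (above the reactant as the data set optimised it on its own) goes down by 2.4 kcal/mol, from 65.3 kcal/mol to 62.9 kcal/mol.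

Now the transition states. On the terms used: by bond order is meant the Wiberg bond order in the IAO basis, by charge the IAO charge, at B3LYP-D3(BJ)/def2-SVP on the data set's geometries.

The varied group is one bond away from O6. The bond to ask about next is C5-O6, and the share of its change in bond order that C5-O6 has made at the transition state of the hydrogen member, 45%, and that at the transition state of the tert-butyl member, 50%, are about the same.

N3 is the other neighbour of C4. For the bond that breaks there, the share of its change in bond order that N3-C5 has made at the transition state of the hydrogen member, 60%, and the share of its change in bond order that C5-N3 has made at the transition state of the tert-butyl member, 55%, are about the same. On the position of the saddle point, the transition state is central in both members.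

What charge does the migrating carbon carry? In the computed charges, the charge on C5 at the transition state of the hydrogen member, 0.24 e, and that at the transition state of the tert-butyl member, 0.25 e, are about the same.

And the two atoms between which C5 is held? For nitrogen, the charge on N3 at the transition state of the hydrogen member, -0.44 e, and that at the transition state of the tert-butyl member, -0.44 e, are about the same. For oxygen, the charge on O6 at the transition state of the hydrogen member, -0.43 e, and that at the transition state of the tert-butyl member, -0.44 e, are about the same.

What does the product side show in energy? For the two members, the reaction energy in electronic energy at B3LYP-D3/TZVP in the gas phase (between the molecules of the two sides, each as the data set optimised it on its own) for the hydrogen member, 21.1 kcal/mol, is higher than that for the tert-butyl member, 19.4 kcal/mol.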